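The forecaster's first thought went to the drawing itself: `C[N:7]=[C:3]=[N:8]C1OCCO1.C[C:6](=[O:2])[OH:10]>>C[NH:7]/[C:3](=[N:8]/C1OCCO1)[O:2][C:6](C)=[O:10]`.

The step drawn here, read from left to right, is an addition of a carboxylic acid to a carbodiimide over a ring of six, giving the O-acylisourea.

Partner A is `C[N:7]=[C:3]=[N:8]C1OCCO1`, which bears C3, N7 and N8, and partner B is `C[C:6](=[O:2])[OH:10]`, which bears H10, O2, C6 and O10.

In the drawing, C3 stands between N7 and N8 and is joined to each by a double bond. N7 bears a methyl group, and N8 bears a ring that holds two oxygens. The acid carries H10 on O10 and has O2 as its carbonyl oxygen. The drawn change is plain: N7-H10 forms, C3-O2 forms and O10-H10 breaks.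

The forecaster reasoned that O2 would attack C3 while H10 would leave O10 and land on N7. It reasoned that a ring through O2, C6, O10, H10, N7 and C3 would spare the step a four-centre proton shift. The forecaster thought that C3 should be strongly electrophilic between its two nitrogens. The forecaster judged that N7 should be basic enough to accept the proton. The forecaster reasoned that no second acid molecule would be there to relay the proton. It expected a cost in entropy for bringing the two molecules together. That cost should come on top of the electronic barrier. The forecaster expected C3-O2 to be partly made at the transition state and N7-H10 to be partly made as well. It reasoned that the acid was weak and that the two events should progress together. It concluded that the transition state should stand midway between the two ends.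

The energy of the step comes next. The level is ωB97X-D/def2-TZVP//B3LYP-D3(BJ)/def2-SVP in the gas phase and the energies are given in free energy (harmonic, 1 M), unless something else is named; a barrier is counted from the separated molecules. The climb comes out as a barrier of 19.7 kcal/mol in free energy (harmonic, 1 M) above the separated molecules at ωB97X-D/def2-TZVP//B3LYP-D3(BJ)/def2-SVP in the gas phase. The blind forecast of 28.0 kcal/mol for the barrier in free energy (harmonic, 1 M) above the separated molecules at ωB97X-D/def2-TZVP//B3LYP-D3(BJ)/def2-SVP in the gas phase was 8.3 kcal/mol too high. For the step as a whole, the calculation arrives at a reaction energy in free energy (harmonic, 1 M) between the separate, relaxed molecules of the two sides at ωB97X-D/def2-TZVP//B3LYP-D3(BJ)/def2-SVP in the gas phase that comes to -3.4 kcal/mol.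

Deforming the partners to their shapes at the saddle point has a price: the electronic distortion energy of partner A at B3LYP-D3(BJ)/def2-SVP in the gas phase, 16.9 kcal/mol, is smaller than that of partner B, 46.0 kcal/mol. Against this price stands an electronic interaction energy of -61.9 kcal/mol between the two distorted partners at the transition state at B3LYP-D3(BJ)/def2-SVP in the gas phase. Among the frontier orbitals, the calculation places the HOMO of partner A at -6.9 eV at B3LYP-D3(BJ)/def2-SVP and the LUMO of partner B at 0.2 eV at B3LYP-D3(BJ)/def2-SVP. The gap from the HOMO of partner B to the LUMO of partner A at B3LYP-D3(BJ)/def2-SVP, 8.2 eV, is larger than the gap from the HOMO of partner A to the LUMO of partner B at B3LYP-D3(BJ)/def2-SVP, 7.1 eV.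

What passes between the partners can be followed through the electron count. By bond order is meant the Wiberg bond order in the IAO basis, by charge the IAO charge, at B3LYP-D3(BJ)/def2-SVP. Across the two molecules, partner A has given up 0.23 e of charge at the transition state, and partner B has taken up 0.23 e of charge at the transition state. The moving proton appears as H10 with a charge of 0.34 e at the reactant end of the path and then as H10 with a charge of 0.30 e at the transition state.

The geometry of the saddle point is the next matter. On the oxygen side of the proton, the optimised path has an O10-H10 distance of 1.00 Å at the reactant end of the path and then an O10-H10 distance of 1.38 Å at the transition state. On the nitrogen side stands an N7-H10 distance of 1.14 Å, beside an N7-H10 distance of 1.02 Å at the product end of the path. The blind forecast of 1.30 Å for N7-H10 at the transition state was 0.16 Å too long. The new contact between the partners has a C3-O2 distance of 2.09 Å, beside a C3-O2 distance of 1.40 Å at the product end of the path. The blind forecast of 1.85 Å for C3-O2 at the transition state was 0.24 Å too short.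

How far has each bond come at the transition state? The bond order of N7-H10 at the transition state, 0.58, is larger than that of C3-O2, 0.23. The ring around them holds a bond order of 0.29 for O10-H10 at the transition state, a bond order of 1.46 for C6-O10 and a bond order of 1.43 for O2-C6. Set against the whole path, N7-H10 stands at 64% of its change in bond order, O10-H10 stands at 65% of its change in bond order and C3-O2 stands at 25% of its change in bond order. The proton transfer is thus ahead of C3-O2 formation, contrary to the forecaster's guess that the two would progress together. Along the path O10-H10 and N7-H10 change together, and along the path C3-O2 lags behind O10-H10. Along the path the bonds change in one stage. The three forming and breaking bonds have made 51% of their change in bond order on average at the transition state. The blind forecast that the transition state would be central holds: the transition state is central.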